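In `n1c2n(cnc2c[n:1]c1)[C@@H]1O[C@](CO)([C@@H](O)C1)C#C.c1(ccc([CH2:9][Br:4])cc1)F>>n1c2c[n+:1]([CH2:9]c3ccc(cc3)F)cnc2n(c1)[C@@H]1O[C@@]([C@@H](O)C1)(CO)C#C.[Br-:4]`, the fluorobenzyl bromide offers C9, a methylene carbon that carries Br4 and a benzene ring with fluorine para to it. The substrate offers N1, a ring nitrogen in the six-membered ring of its fused bicycle, with a ring carbon on each side and no hydrogen on it. The five-membered oxygen ring with the ethynyl, hydroxymethyl and hydroxyl groups is joined through a nitrogen of the other ring of the bicycle. Two bonds change: N1-C9 forms and C9-Br4 breaks. In the product N1 carries a formal positive charge and bromine is bromide.

As drawn, the step is an SN2 attack on an alkyl halide by the ring nitrogen of a pyridine-type ring.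

What would one expect from these structures? The forecaster reasoned that pulling charge apart would be costly with only the attraction inside the developing ion pair to help. It expected a late transition state, with the carbon-bromine bond well stretched and the new nitrogen-carbon bond fairly advanced. The forecaster thought the benzene ring on C9 would accommodate cationic character and favour a somewhat looser geometry. The forecaster judged the fused ring system a weaker nucleophile than pyridine. It reasoned that attraction between the two large partners should bring down a barrier counted from the separated molecules.

For scale, the two outer structures show a C9-Br4 separation of 1.97 Å at the path's start and N1-C9 at 1.50 Å at the path's end. The saddle point has N1-C9 at 1.92 Å and C9-Br4 at 2.60 Å at the saddle. For the forming bond, the guess of 2.03 Å for N1-C9 was 0.11 Å too long. The guess of 2.50 Å for C9-Br4 proved 0.10 Å too short.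

GFN2-xTB provided the Wiberg bond orders and the charges. On that scale the saddle point carries an N1-C9 bond order of 0.38 in the transition state and a C9-Br4 bond order of 0.42. Which partner gives electrons? The substrate has given up charge at the saddle point, and the fluorobenzyl bromide has taken up charge at the saddle point.

Now the height of the step. Barriers count from the separate molecules, as gas-phase electronic energy, if nothing else is said. Both geometries and energies are those of a neural network potential, OrbMol v2. The climb comes out as a 24.9 kcal/mol barrier. The blind forecast of 18.0 kcal/mol for the barrier proved 6.9 kcal/mol too low. The barrier comes from a single starting conformer. The potential was trained to match ωB97M-V in def2-TZVPD.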